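`[CH2:4]=[O+:8][O-:6].C1CC1[CH:1]=[CH2:2]>>C1CC1[C@H:1]1[O:6][O:8][CH2:4][CH2:2]1`

`[CH2:4]=[O+:8][O-:6].Cc1ccc([CH:1]=[CH2:2])cc1>>Cc1ccc([C@@H:1]2[O:6][O:8][CH2:4][CH2:2]2)cc1`

The pair shown is made of two reactions of a single class: from left to right as drawn, a 1,3-dipolar cycloaddition of a carbonyl oxide to an alkene each time.

The cyclopropyl member and the 4-methylphenyl member share one molecule on the left-hand side, the carbonyl oxide `[CH2:4]=[O+:8][O-:6]`: a methylene carbon, C4, is double-bonded to the central O8, which bears a positive formal charge, and O8 is joined to the terminal O6, which bears a negative one. The other molecule on the left-hand side is, in each case, an alkene with a double bond between C1 and the terminal methylene carbon C2. The right-hand side is a single molecule in each case. Its ring has five members, three carbon atoms and two neighbouring oxygen atoms. Around that ring the atoms run C1, O6, O8, C4, C2. C4-C2 and O6-C1 are the new bonds. C4-O8 drops to a single bond, C2-C1 drops to a single bond, and the formal charges on O8 and O6 are gone. The one group that is changed stands on C1: a cyclopropyl group in the cyclopropyl member, a 4-methylphenyl group in the 4-methylphenyl member. On the left-hand side it is attached directly to the alkene carbon C1, an atom whose bonds change. On the right-hand side it is attached to that atom as a ring carbon bonded to O6 and C2.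

Lower means further towards the negative; at 1.0 kcal/mol or less apart, two reaction energies are too close to call; what is compared throughout is the electronic reaction energy in the gas phase; the structures of reactants and products were optimised once, at B3LYP-D3(BJ)/def2-SVP, and both levels use them; either member's reaction energy is a difference between the separate, relaxed molecules of the two sides: right-hand side less left-hand side. Taken at B3LYP-D3(BJ)/def2-SVP, the reaction energy is -69.2 kcal/mol in the cyclopropyl member's case and -65.6 kcal/mol in the 4-methylphenyl member's; the cyclopropyl member's reaction energy is the lower of the two, by 3.6 kcal/mol. At B3LYP-D3(BJ)/def2-TZVP, -61.4 kcal/mol is computed as the reaction energy of the cyclopropyl member, -58.9 kcal/mol as that of the 4-methylphenyl member: a difference of 2.5 kcal/mol, and the cyclopropyl member lies lower. Subtracting the cyclopropyl member's reaction energy from the 4-methylphenyl member's gives the energy of a formal exchange: the 4-methylphenyl member's reaction forwards, the cyclopropyl member's backwards. Between B3LYP-D3(BJ)/def2-SVP and B3LYP-D3(BJ)/def2-TZVP the shifts in reaction energy are +7.8 kcal/mol for the cyclopropyl member, +6.7 kcal/mol for the 4-methylphenyl member; the difference reads +3.6 kcal/mol at B3LYP-D3(BJ)/def2-SVP and +2.5 kcal/mol at B3LYP-D3(BJ)/def2-TZVP and so changes by 1.1 kcal/mol. From 175 reactions of this class 196 pairs were formed and counted: one reaction energy shifts by 6.9 kcal/mol and a pair's difference by 0.4 kcal/mol (median sizes); in eight pairs out of ten the difference changes by 0.9 kcal/mol at most; for the 136 pairs that can be ranked at B3LYP-D3(BJ)/def2-SVP, the ranking at B3LYP-D3(BJ)/def2-TZVP is the same in 126, reversed in none and too close to call in 10; this pair was itself counted. Looking ahead to the next pair of this class, no correction is applied: the difference at B3LYP-D3(BJ)/def2-SVP is taken over at B3LYP-D3(BJ)/def2-TZVP, and eight times out of ten that misses by 0.9 kcal/mol or less; the lower member stays the lower in 126 of 136 pairs that can be ranked; single reaction energies are shifted at least twice as much, 6.9 kcal/mol against 0.4 kcal/mol in the median; whether either level is right in itself, these counts do not say. This pair's own difference changes by 1.1 kcal/mol between the two settings, outside the rule's 0.9 kcal/mol; at B3LYP-D3(BJ)/def2-SVP as at B3LYP-D3(BJ)/def2-TZVP, the lower reaction energy belongs to the cyclopropyl member.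

How often such an estimate holds was counted on some computed cases of the class; for further cases it may hold less often.

The reaction energies are better taken from ωB97M-V/def2-TZVP, which on the same geometries gives -72.0 kcal/mol for the cyclopropyl member and -69.9 kcal/mol for the 4-methylphenyl member.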